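Question: how high is the barrier of the cycloaddition `Br/[CH:4]=[CH:8]/[CH:3]=[CH2:5].CC(=O)/[CH:1]=[CH:9]/Cl>>CC(=O)[C@@H:1]1[C@H:4](Br)[CH:8]=[CH:3][CH2:5][C@H:9]1Cl`, and by how much does the number differ from one level of theory to another?

Answer. Two bonds have to be made, and none is broken outright. C5-C9 forms between the methylene end of the diene `[CH2:5]=[CH:3]/[CH:8]=[CH:4]/Br` and the chlorine-bearing carbon of the alkene `CC(=O)/[CH:1]=[CH:9]/Cl`. C4-C1 forms between the bromine-bearing carbon of the diene and the carbon that carries the acetyl group. Within the diene, C5-C3 drops to a single bond, C8-C4 drops to a single bond, and C3-C8 rises to a double bond. In the alkene, C9-C1 drops to a single bond. The product `CC(=O)[C@@H]1[C@H](Br)C=CC[C@H]1Cl` is a cyclohexene in which bromine, the acetyl group and chlorine stand on three neighbouring ring carbons.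

At the saddle point the reacting atoms form a ring of six atoms, C1, C4, C8, C3, C5 and C9; the diene is s-cis and the approach is endo. The saddle point and the minima on both sides were optimised at B3LYP-D3(BJ)/def2-SVP; every other level is a single point on those geometries.

What is open is this. How high does the saddle point lie above the two separated molecules at the level of the geometries? What do the other levels give for the same structures? And how much energy does the ring closure set free at each of them?

A convention comes before any energy: the level is B3LYP-D3(BJ)/def2-SVP in the gas phase and the energies are given in electronic energy, unless something else is named; a barrier is counted from the separated molecules.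

For the barriers, keeping the structures of the saddle point and of the minima on both sides as B3LYP-D3(BJ)/def2-SVP gave them, the barrier in electronic energy above the separated molecules in the gas phase is 9.4 kcal/mol at B3LYP-D3(BJ)/def2-SVP, 22.1 kcal/mol at B3LYP/def2-SVP and 7.8 kcal/mol at PBE0-D3(BJ)/def2-SVP.

The reaction energies are taken in the same order of levels. At the level of the geometries the calculation finds a -46.9 kcal/mol reaction energy in electronic energy between the separate, relaxed molecules of the two sides at B3LYP-D3(BJ)/def2-SVP in the gas phase. The next level yields a -34.8 kcal/mol reaction energy in electronic energy between the separate, relaxed molecules of the two sides at B3LYP/def2-SVP//B3LYP-D3(BJ)/def2-SVP in the gas phase. The remaining one has a -55.5 kcal/mol reaction energy in electronic energy between the separate, relaxed molecules of the two sides at PBE0-D3(BJ)/def2-SVP//B3LYP-D3(BJ)/def2-SVP in the gas phase.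

There remain the shifts of the barrier against the level of the geometries. Set against B3LYP-D3(BJ)/def2-SVP, B3LYP/def2-SVP//B3LYP-D3(BJ)/def2-SVP raises the barrier, counted from the separated molecules, by 12.7 kcal/mol, both in electronic energy in the gas phase. Set against B3LYP-D3(BJ)/def2-SVP, PBE0-D3(BJ)/def2-SVP//B3LYP-D3(BJ)/def2-SVP lowers the barrier, counted from the separated molecules, by 1.6 kcal/mol, both in electronic energy in the gas phase.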